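Let us put the drawn structures on the board: `[OH:7][C@@H](C[C@]1(CCC=C2[C@@H]1CC[C@@H](C)[C@]2(C)CCC(=C)C)C)C1=CC(O[C@@H]1O)=O.[n+:4]1([C:1](=O)C)ccc(cc1)N(C)C.[O-:5]C(C)=O>>O[C@@H]1C([C@H](C[C@@]2([C@@H]3C(=CCC2)[C@@](CCC(=C)C)([C@@H](CC3)C)C)C)[O:7][C:1](C)=O)=CC(=O)O1.[OH:5]C(C)=O.c1cc(cc[n:4]1)N(C)C`. As drawn, the step is an acyl transfer from an acyl pyridinium ion to an alcohol, with a carboxylate taking the proton.

We read the left side slowly. The substrate carries a hydroxyl group, O7 bearing H7, on a carbon that also bears a methylene group and a five-membered unsaturated lactone ring. The acetyl dimethylaminopyridinium has its acetyl carbon C1 bonded to the ring nitrogen N4, which carries the positive charge, and the dimethylamino group stands opposite N4 on that six-membered ring. The acetate carries its negative charge on O5. Comparing the two sides of the arrow, we see that O7-C1 forms and C1-N4 breaks, while H7-O5 forms and O7-H7 breaks. On the right we have the substrate's ester, acetic acid and the neutral dimethylaminopyridine.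

The forecaster was given the structures, the changing bonds, the method and the questions, and no number. It reasoned that O7 would attack C1 while O5 would remove H7. The forecaster expected a strongly bound ion pair in the reactants. It thought that the charges would have to be pulled partly out of that pair, so some barrier should remain. The forecaster reasoned that acetate would strongly activate the alcohol, and that the loss of charge would drive the step forward. It judged the barrier from these points. At the transition state C1-N4 should be stretched beyond its normal length but should remain unbroken, since the pyridine should leave mainly after the oxygen attack. The forecaster reasoned that the proton should be largely transferred, since the forming oxygen-carbon bond would need alkoxide character and acetate would be a powerful base in the gas phase. It expected H7 to sit closer to O5 than to O7.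

Now we turn to the calculation. The neural network potential OrbMol v2 yielded both geometries and energies. The potential approximates ωB97M-V/def2-TZVPD. The electronic energies were corrected by a small network taught on like steps at the potential's target DFT level. The measure is gas-phase electronic energy, from the reactant-side minimum; in that minimum the molecules form one complex.

How high is the step? We write a barrier that comes to 8.7 kcal/mol on the board. The blind forecast of 12.0 kcal/mol for the barrier lay 3.3 kcal/mol too high. Next to the barrier we add a reaction energy that comes to -15.2 kcal/mol between the two end minima, with the products together as one complex. One arrangement and conformer of the partners was followed, and a lower one is not ruled out.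

Now we take the bond lengths on the two sides of the arrow. The reactants show C1-N4 of length 1.47 Å at the path's reactant end and an O7-H7 distance of 1.01 Å at the reactant end of the path. The products show an O7-C1 length of 1.36 Å at the product end and an H7-O5 distance of 0.98 Å at the path's product end. Wiberg bond orders are those of GFN2-xTB.

At the transition state we have an O7-C1 length of 2.09 Å at the saddle point, with a bond order of 0.23 for O7-C1. For the nitrogen we note a bond order of 0.86 for C1-N4 and a C1-N4 distance of 1.51 Å in the transition state. The forecast of 1.70 Å for C1-N4 lay 0.19 Å too long. For the proton we write a bond order of 0.37 for O7-H7 and a bond order of 0.46 for H7-O5. The two distances to H7 complete the board: an O7-H7 distance of 1.22 Å in the transition structure and an H7-O5 distance of 1.19 Å in the transition structure. The guess of 1.12 Å for H7-O5 turned out 0.07 Å too short. Zero-point energy is left out of the electronic energies, while a hydrogen moves in this step. At the end of this path the pyridine has left the carbon; a shallow tetrahedral adduct on the way is not ruled out at the reference level.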